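What has to be known before anything can be judged? The first thing is what sits on the reacting atoms. In `COC(=O)[N-:2]/[N+:3](C)=[N:8]/C`, N2 carries the ester group and a formal negative charge, N3 carries a methyl group and a formal positive charge, and N8 carries a methyl group. In `C[C:9]#[CH:6]`, C9 bears a methyl group and C6 bears a hydrogen.

The whole change as drawn is `COC(=O)[N-:2]/[N+:3](C)=[N:8]/C.C[C:9]#[CH:6]>>COC(=O)[N:2]1[N:3](C)[N:8](C)[CH:6]=[C:9]1C`. N8-C6 forms, N2-C9 forms, N8-N3 drops to a single bond, and C6-C9 goes from a triple to a double bond as drawn. The product has a five-membered ring of three nitrogens and two carbons.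

As drawn, from left to right, this step is a 1,3-dipolar cycloaddition of an azimine to an alkyne.

What could be foreseen from these structures alone? The forecaster reasoned that the ester group on N2 would spread out the negative charge and make the dipole less reactive. It thought that propyne would favour neither frontier-orbital pairing. On the energy of the whole step, the forecaster argued that two strong new sigma bonds would outweigh the pi bonds given up. It thought that the two weak nitrogen-nitrogen single bonds of the product would temper the energy released.

How high is the climb? That question needs its terms stated. Unless something else is named, an energy here is an electronic energy at ωB97M-V/def2-TZVP on geometries from B3LYP-D3(BJ)/def2-SVP in the gas phase, and a barrier is counted from the separated molecules. The calculation arrives at a barrier in electronic energy above the separated molecules at ωB97M-V/def2-TZVP//B3LYP-D3(BJ)/def2-SVP in the gas phase that comes to 12.3 kcal/mol. The blind forecast of 18.0 kcal/mol for the barrier in electronic energy above the separated molecules at ωB97M-V/def2-TZVP//B3LYP-D3(BJ)/def2-SVP in the gas phase came out 5.7 kcal/mol too high.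

Does that figure depend on the method applied to the same structures? Keeping the structures of the saddle point and of the minima on both sides as B3LYP-D3(BJ)/def2-SVP gave them, the barrier in electronic energy above the separated molecules in the gas phase is 6.1 kcal/mol at B3LYP-D3(BJ)/def2-SVP, 11.4 kcal/mol at B3LYP-D3(BJ)/def2-TZVP, 5.1 kcal/mol at PBE0-D3(BJ)/def2-SVP, 9.8 kcal/mol at PBE0-D3(BJ)/def2-TZVP and 12.3 kcal/mol at ωB97M-V/def2-TZVP. How large is the shift from the level that supplied the geometries? In electronic energy in the gas phase, the change from B3LYP-D3(BJ)/def2-SVP to B3LYP-D3(BJ)/def2-TZVP//B3LYP-D3(BJ)/def2-SVP raises the barrier, counted from the separated molecules, by 5.2 kcal/mol. A second shift belongs beside it: in electronic energy in the gas phase, the change from B3LYP-D3(BJ)/def2-SVP to PBE0-D3(BJ)/def2-TZVP//B3LYP-D3(BJ)/def2-SVP raises the barrier, counted from the separated molecules, by 3.6 kcal/mol.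

Where does the step lead? The path ends with a -47.7 kcal/mol reaction energy in electronic energy between the minima at the two ends of the path at ωB97M-V/def2-TZVP//B3LYP-D3(BJ)/def2-SVP in the gas phase. The same path also has a -47.6 kcal/mol reaction energy in electronic energy between the minima at the two ends of the path at B3LYP-D3(BJ)/def2-SVP in the gas phase. The calculation also reports a -62.3 kcal/mol reaction energy in electronic energy between the separate, relaxed molecules of the two sides at ωB97M-V/def2-TZVP//B3LYP-D3(BJ)/def2-SVP in the gas phase. The blind forecast of -50.0 kcal/mol for the reaction energy in electronic energy between the separate, relaxed molecules of the two sides at ωB97M-V/def2-TZVP//B3LYP-D3(BJ)/def2-SVP in the gas phase came out 12.3 kcal/mol too high.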